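The cyclobutyl member: `[BH3-:7][NH3+:8].COC[C:2](C1CCC1)=[O:5]>>[BH2:7][NH2:8].COC[C@H:2](C1CCC1)[OH:5]`

The 4-pyridyl member: `[BH3-:7][NH3+:8].COC[C:2](c1ccncc1)=[O:5]>>[BH2:7][NH2:8].COC[C@@H:2](c1ccncc1)[OH:5]`

The pair shown is made of two reactions of a single class: from left to right as drawn, a transfer of two hydrogens from an amine borane to a carbonyl group each time.

The single change from the cyclobutyl member to the 4-pyridyl member is the group on C2: a cyclobutyl group on the one, a 4-pyridyl group on the other. The cyclobutyl group is a saturated ring of four carbon atoms; the 4-pyridyl group is a ring of six atoms, five carbons and one nitrogen. On the left-hand side of each reaction stand the amine borane, with H7 on B7 and H8 on N8, and a ketone, with C2 doubly bonded to O5. On the right-hand side stand the boron-nitrogen molecule without H7 and H8, and a secondary alcohol. The bonds H8-O5 and H7-C2 are new on the right-hand side, the bonds H8-N8 and B7-H7 are gone, and C2-O5 drops to a single bond. The changed group sits directly on C2 on both sides, on an atom whose bonds change. The ring nitrogen of the 4-pyridyl group stands further off, across the ring from the ring carbon bonded to C2.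

A difference of 1.0 kcal/mol or less is too close to call; above that, the lower reaction energy is the more negative or less positive one; the four numbers rest on the structures optimised at B3LYP-D3(BJ)/def2-SVP, on which the harmonic frequencies are computed at the same level; both reaction energies are defined alike: the difference between the separate, relaxed molecules of the two sides, with the left-hand side subtracted; what is compared throughout is the reaction energy at B3LYP-D3(BJ)/def2-SVP in the gas phase; free energy is meant at 298.15 K, with each molecule as an ideal gas at 1 atm. The cyclobutyl member has a reaction energy of -21.3 kcal/mol in electronic energy, the 4-pyridyl member one of -21.5 kcal/mol: a difference of 0.2 kcal/mol, too close to call. In free energy the reaction energy of the cyclobutyl member is -18.5 kcal/mol and that of the 4-pyridyl member -20.1 kcal/mol: the 4-pyridyl member is lower in reaction energy by 1.6 kcal/mol. The difference, the 4-pyridyl member's reaction energy less the cyclobutyl member's, is itself a reaction energy: that of a formal exchange, the 4-pyridyl member's reaction run forwards and the cyclobutyl member's run backwards. On going from electronic energy to free energy the reaction energy of the cyclobutyl member shifts by +2.8 kcal/mol, the one of the 4-pyridyl member by +1.4 kcal/mol; the difference reads -0.2 kcal/mol in electronic energy and -1.6 kcal/mol in free energy and so changes by 1.4 kcal/mol. From 249 reactions of this class 271 pairs were formed and counted: a pair's difference changes by a median of 0.4 kcal/mol, against 2.0 kcal/mol for a reaction energy alone, both as sizes; in eight pairs out of ten the change is 0.8 kcal/mol or less; for the 198 pairs that can be ranked in electronic energy, the ranking in free energy is the same in 184, reversed in none and too close to call in 14; this pair was itself counted. On a further pair from this class, estimate the difference in free energy by the one in electronic energy; eight times out of ten the two lie within 0.8 kcal/mol; of the 198 ranked pairs the ranking survives in 184; one reaction energy alone shifts by 2.0 kcal/mol in the median, at least double the 0.4 kcal/mol of a difference; the 0.8 kcal/mol reflects how the differences scatter, not how accurate the harmonic treatment is. The rule, applied to this pair, misses by 1.4 kcal/mol, outside the 0.8 kcal/mol allowed; no ranking can be given in electronic energy; in free energy the 4-pyridyl member is the lower.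

How often such an estimate holds was counted on some computed cases of the class; for further cases it may hold less often.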